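`OC[C:1](/[CH:8]=[CH:3]\[CH:5]=[CH2:2])=[CH2:4]>>OC[C:1]1=[CH:8][CH:3]=[CH:5][CH2:2][CH2:4]1`

`O=C(C(F)(F)F)[C:1](/[CH:8]=[CH:3]\[CH:5]=[CH2:2])=[CH2:4]>>O=C(C(F)(F)F)[C:1]1=[CH:8][CH:3]=[CH:5][CH2:2][CH2:4]1`

The two reactions drawn here belong to one class: read from left to right, each is a 6 pi electrocyclic ring closure.

One group changes between the two structures, and it stands on C1: the hydroxymethyl member has a methylene carbon bearing a hydroxyl group there, the trifluoroacetyl member a carbonyl carbon bearing a trifluoromethyl group. The rest of each molecule is the same open chain of six carbons, running C4, C1, C8, C3, C5, C2. This chain is a triene: three carbon-carbon double bonds, each separated from the next by one single bond, with the middle one drawn cis. C4 and C2 are the two methylene ends. In both reactions these ends join: C2-C4 forms, the one new bond, and it closes the ring. No bond breaks as drawn. The double bonds shift: C1-C4, C3-C8 and C2-C5 each drop to a single bond, while C8-C1 rises to a double bond and C5-C3 rises to a double bond. The changed group sits next to the new bond, on C1, which is bonded to C4. Each product is a cyclohexadiene, a six-membered carbon ring with two double bonds separated by one single bond. The hydroxymethyl member gives a ring-bound alcohol, the trifluoroacetyl member a ring-bound ketone.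

Both members' barriers are counted from the reactant at its lowest located minimum; the energies in both media rest on the geometries optimised in the gas phase; at 1.0 kcal/mol or less a gap counts as too close to call; every barrier below is an electronic energy at B3LYP-D3(BJ)/def2-SVP.

The hydroxymethyl member's barrier stands at 26.0 kcal/mol and the trifluoroacetyl member's at 20.1 kcal/mol in the gas phase: the trifluoroacetyl member has the lower one, by 5.9 kcal/mol.

The hydroxymethyl member comes to a barrier of 25.9 kcal/mol in a conductor-like polarizable continuum model of toluene, the trifluoroacetyl member to one of 19.6 kcal/mol: the trifluoroacetyl member has the lower one, by 6.3 kcal/mol.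

The hydroxymethyl member's barrier moves by -0.1 kcal/mol from the gas phase to the conductor-like model of toluene, the trifluoroacetyl member's by -0.5 kcal/mol; with its sign, as the trifluoroacetyl member's barrier less the hydroxymethyl member's, the gap reads -5.9 kcal/mol and then -6.3 kcal/mol: a move of 0.4 kcal/mol.

Among 108 counted pairs that 88 reactions of the class form, the sizes of the moves have these medians: 0.1 kcal/mol for a barrier, 0.1 kcal/mol for a gap; for eight of ten gaps the move is 0.3 kcal/mol or less; the order that is called in the gas phase, in 74 pairs, stands in the conductor-like model of toluene in 70, is turned round in none and is too close to call in 4; the count holds this pair too.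

When a further pair of the class is taken up, the gap in the conductor-like model of toluene is estimated as the gap in the gas phase, plus or minus 0.3 kcal/mol in eight cases of ten; against a gap's 0.1 kcal/mol, a barrier's own median move is 0.1 kcal/mol: no more; what is counted is how the change of medium carries through a pair, not the error of the continuum model.

With 0.4 kcal/mol, the move of this pair's gap lies beyond the 0.3 kcal/mol that eight of ten keep; the pair's order holds: the trifluoroacetyl member has the lower barrier in the gas phase and in the conductor-like model of toluene.

How often such an estimate holds was counted on some computed cases of the class; for further cases it may hold less often.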